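The diene `[CH2:4]=[CH:8]/[CH:2]=[CH:9]/F` carries a fluorine atom on its terminal carbon C9, and the diene `[CH2:4]=[CH:8]/[CH:2]=[CH:9]/Cl` carries a chlorine atom on the same carbon. The other end of each diene, C4, is a methylene end. The partner in both reactions is `CC(=O)/[CH:3]=[CH:7]/C(F)(F)F`, with an acetyl group on C3 and a trifluoromethyl group on C7. C4-C3 forms and C9-C7 forms. C3-C7 drops to a single bond, as do C4-C8 and C2-C9, and C8-C2 rises to a double bond. The halogen therefore sits directly on an atom that gains a bond, and the trifluoromethyl group sits on the atom that C9 reaches. The transition state treated here is endo, with the acetyl carbonyl group s-cis to the C3-C7 double bond and the reacting atoms in a ring of six atoms.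

The forecaster reasoned that the dienophile would be strongly electron-poor and that the barrier would fall as the diene became a better donor. It thought that fluorine would withdraw more strongly through the bond and would depress the occupied frontier level of the diene further than chlorine. The forecaster mistakenly argued that the larger, more diffuse lone pairs of chlorine should mix better with the diene system, when in fact they overlap less well with a carbon π system than those of fluorine do. On that mistaken premise, the chloro diene should be the more nucleophilic partner. The forecaster judged that the extra size of chlorine on C9 would be outweighed by that supposed electronic advantage. The forecaster concluded that the chloro member should have the lower barrier and guessed a size for the gap.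

Unless something else is named, an energy here is an electronic energy at ωB97M-V/def2-TZVP on geometries from B3LYP-D3(BJ)/def2-SVP in the gas phase, and a barrier is counted from the separated molecules. The direction of the effect: the blind forecast that the chloro member would have the lower barrier does not hold: the barrier in electronic energy above the separated molecules at ωB97M-V/def2-TZVP//B3LYP-D3(BJ)/def2-SVP in the gas phase for the fluoro member, 14.6 kcal/mol, is lower than that for the chloro member, 15.9 kcal/mol. The barrier in electronic energy above the separated molecules at ωB97M-V/def2-TZVP//B3LYP-D3(BJ)/def2-SVP in the gas phase of the fluoro member lies 1.3 kcal/mol below that of the chloro member. On the size of the gap, the blind forecast of 1.5 kcal/mol for the gap by which the chloro member would lie below the other, both barriers taken in electronic energy above the separated molecules at ωB97M-V/def2-TZVP//B3LYP-D3(BJ)/def2-SVP in the gas phase, came out 2.8 kcal/mol too large.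

The next question concerns the two transition states themselves. By bond order is meant the Wiberg bond order in the IAO basis, at B3LYP-D3(BJ)/def2-SVP. The halogen stands on C9. The bond to ask about next is C9-C7, then C4-C3 at the other end of the diene. Across C9-C7 and C4-C3, the two members are about the same in the mean share of their change in bond order that the two forming bonds have made, the share of its change in bond order that C4-C3 has made and the share of its change in bond order that C9-C7 has made, all at the transition state. A further question is where each saddle point stands on the path. The transition state is early in both members. How evenly do the two new bonds develop in each member? The calculation arrives at a synchronicity of 0.88 at the transition state of the fluoro member, and beside it stands a synchronicity of 0.93 at the transition state of the chloro member.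

Each step ends in a six-membered ring, drawn as `CC(=O)[C@H]1CC=C[C@@H](F)[C@@H]1C(F)(F)F` for the fluoro member and as `CC(=O)[C@H]1CC=C[C@@H](Cl)[C@@H]1C(F)(F)F` for the chloro member. As for where the step ends in energy, the reaction energy in electronic energy between the separate, relaxed molecules of the two sides at ωB97M-V/def2-TZVP//B3LYP-D3(BJ)/def2-SVP in the gas phase for the chloro member, -46.7 kcal/mol, and that for the fluoro member, -47.3 kcal/mol, are about the same. One further pair of barriers remains, taken on the geometries alone. The fluoro member has a 7.4 kcal/mol barrier in electronic energy above the separated molecules at B3LYP-D3(BJ)/def2-SVP in the gas phase for the fluoro member. The chloro member has an 8.4 kcal/mol barrier in electronic energy above the separated molecules at B3LYP-D3(BJ)/def2-SVP in the gas phase for the chloro member.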